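`Fc1ccc([C:7]#[N+:1][O-:9])cc1.CC[C:3]#[CH:2]`

I begin with what is drawn. C7 carries a para-fluorophenyl ring and sits at the end of the chain C7, N1, O9. N1 bears a formal positive charge and O9 a formal negative one. C3 carries an ethyl group. C2 carries a hydrogen. A triple bond joins C3 and C2. I write the step down: `Fc1ccc([C:7]#[N+:1][O-:9])cc1.CC[C:3]#[CH:2]>>CC[c:3]1[c:7](-c2ccc(F)cc2)[n:1][o:9][cH:2]1`. As drawn, from left to right, this step is a 1,3-dipolar cycloaddition of a nitrile oxide to an alkyne.

The new bond C7-C3 joins the two molecules. The new bond O9-C2 closes the ring. I count that ring in the product: C3, C7, N1, O9 and C2, five atoms.

What should this cost? The forecaster reasoned that a nitrile oxide is a reactive dipole and a terminal alkyne an adequate partner. It reasoned that the ethyl group should not penalise the transition state. The forecaster thought that the fluorophenyl group should ease the barrier slightly.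

What should the step release? The forecaster reasoned that trading pi bonds for sigma bonds should pay strongly. It expected the aromatic product ring to add to that gain. The forecaster judged that using up the triple bond should add further. It also expected the aryl group to trim the gain a little, because conjugation should stabilise the dipole.

I need an energy now. Unless something else is named, barriers are counted from the separated molecules and given in electronic energy, in the gas phase, at ωB97M-V/def2-TZVP//B3LYP-D3(BJ)/def2-SVP. For the climb, the calculation gives a 15.8 kcal/mol barrier at ωB97M-V/def2-TZVP//B3LYP-D3(BJ)/def2-SVP in the gas phase, in electronic energy, above the separated molecules. The blind forecast of 12.0 kcal/mol for the barrier in electronic energy above the separated molecules at ωB97M-V/def2-TZVP//B3LYP-D3(BJ)/def2-SVP in the gas phase was 3.8 kcal/mol too low.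

Where does that count begin? The two partners also form a complex. The same saddle point carries a 20.2 kcal/mol barrier at ωB97M-V/def2-TZVP//B3LYP-D3(BJ)/def2-SVP in the gas phase, in electronic energy, above the complex of the two partners. I turn to the gap between the two zeros. Counted from the complex of the two partners the barrier in electronic energy at B3LYP-D3(BJ)/def2-SVP in the gas phase is 5.6 kcal/mol higher than counted from the separated molecules. One caution: in a basis of this size each partner borrows the other's basis functions once the two are close, which lowers the complex and the transition state by a few kcal/mol against the separated molecules (basis-set superposition).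

Next I keep the structures and change the level. Level after level on the same structures (the saddle point and the minima on both sides, from B3LYP-D3(BJ)/def2-SVP), the barrier in electronic energy above the separated molecules in the gas phase reads 12.1 kcal/mol at B3LYP-D3(BJ)/def2-SVP, 10.1 kcal/mol at B3LYP-D3(BJ)/6-31G(d), 12.3 kcal/mol at PBE0-D3(BJ)/def2-SVP, 14.3 kcal/mol at PBE0-D3(BJ)/def2-TZVP and 15.8 kcal/mol at ωB97M-V/def2-TZVP. I check the changes one at a time. In electronic energy in the gas phase, the change from B3LYP-D3(BJ)/def2-SVP to B3LYP-D3(BJ)/6-31G(d)//B3LYP-D3(BJ)/def2-SVP lowers the barrier, counted from the separated molecules, by 2.0 kcal/mol. I move on to the other functional. In electronic energy in the gas phase, the change from B3LYP-D3(BJ)/def2-SVP to PBE0-D3(BJ)/def2-SVP//B3LYP-D3(BJ)/def2-SVP moves the barrier, counted from the separated molecules, by 0.2 kcal/mol: the two values count as about the same. One more change remains. In electronic energy in the gas phase, the change from B3LYP-D3(BJ)/def2-SVP to PBE0-D3(BJ)/def2-TZVP//B3LYP-D3(BJ)/def2-SVP raises the barrier, counted from the separated molecules, by 2.2 kcal/mol.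

Now the continuum models. The barrier, counted from the separated molecules, rises by 1.5 kcal/mol on the way from the gas phase into a conductor-like polarizable continuum model of acetonitrile, at B3LYP-D3(BJ)/def2-SVP, in electronic energy, and the barrier, counted from the separated molecules, rises by 1.9 kcal/mol on the way from the gas phase into the SMD (solvation model based on density) continuum model of acetonitrile, at B3LYP-D3(BJ)/def2-SVP, in electronic energy. I take the other solvent next. The barrier, counted from the separated molecules, moves by 0.9 kcal/mol on the way from the gas phase into a conductor-like polarizable continuum model of toluene, at B3LYP-D3(BJ)/def2-SVP, in electronic energy: the two values count as about the same, and the barrier, counted from the separated molecules, rises by 1.8 kcal/mol on the way from the gas phase into the SMD (solvation model based on density) continuum model of toluene, at B3LYP-D3(BJ)/def2-SVP, in electronic energy.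

Now I go to where the step leads. The path has a -77.4 kcal/mol reaction energy at ωB97M-V/def2-TZVP//B3LYP-D3(BJ)/def2-SVP in the gas phase, in electronic energy, between the minima at the two ends of the path. The path also has a -72.9 kcal/mol reaction energy at B3LYP-D3(BJ)/def2-SVP in the gas phase, in electronic energy, between the minima at the two ends of the path. The step has a -81.8 kcal/mol reaction energy at ωB97M-V/def2-TZVP//B3LYP-D3(BJ)/def2-SVP in the gas phase, in electronic energy, between the separate, relaxed molecules of the two sides. The blind forecast of -66.0 kcal/mol for the reaction energy in electronic energy between the separate, relaxed molecules of the two sides at ωB97M-V/def2-TZVP//B3LYP-D3(BJ)/def2-SVP in the gas phase was 15.8 kcal/mol too high.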